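In the nitrone `COC(=O)C[N+:7](=[CH2:5])[O-:4]`, C5 is a methylene end, double-bonded to N7. N7 bears the formal positive charge; O4 is attached to it and bears the formal negative charge. The third substituent on N7 is a methylene group carrying a methyl ester, which places the ester group one carbon away from N7. In the alkyne `Fc1cccc([C:6]#[CH:8])c1`, C8 is the terminal carbon and bears hydrogen, while C6 bears an aromatic ring with a fluorine meta to the point of attachment.

The step is drawn as `COC(=O)C[N+:7](=[CH2:5])[O-:4].Fc1cccc([C:6]#[CH:8])c1>>COC(=O)C[N:7]1[CH2:5][CH:8]=[C:6](c2cccc(F)c2)[O:4]1`. As drawn, from left to right, this step is a 1,3-dipolar cycloaddition of a nitrone to an alkyne.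

Each new bond joins an end of the unit C5, N7, O4 to an alkyne carbon: C5-C8 links the methylene end to the hydrogen-bearing carbon, and O4-C6 links the oxygen to the aryl-bearing carbon. The drawn product has a ring of five atoms: O4, N7, C5, C8 and C6. C5-N7 drops to a single bond, and C8-C6, drawn triple in the alkyne, stands double in the ring. The aromatic ring stays on C6, and the ester-bearing methylene group stays on N7.

What the drawing leaves open is how the path runs between these structures: its energies and the way the new bonds change. Throughout, unless the sentence names something else, read every energy as electronic energy at B3LYP-D3(BJ)/def2-SVP in the gas phase and every barrier as measured from the complex of the two partners. Likewise, the bond orders are of Wiberg's kind, in the IAO basis and the charges are IAO charges.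

Take the pairs C5 with C8 and O4 with C6. Once 1% of the stretch of the path in which the bonds change lies behind, the electronic energy at B3LYP-D3(BJ)/def2-SVP in the gas phase has come to 5.7 kcal/mol above the complex of the two partners; C5-C8 measures 2.69 Å (bond order 0.06), O4-C6 measures 2.59 Å (0.05).

Where does the transition state lie? 36% of the stretch of the path in which the bonds change lies before the transition state. Early or late is judged here by the bond orders: on average the two forming bonds have come 29% of their way at the transition state (early under 40%, late over 60%), which makes it early; the place on the way, in per cent of the stretch, is a second measure.

How high does it stand? The calculation gives a 12.5 kcal/mol barrier at B3LYP-D3(BJ)/def2-SVP in the gas phase, in electronic energy, above the complex of the two partners. Beside that figure stands a 15.4 kcal/mol barrier at ωB97M-V/def2-TZVP//B3LYP-D3(BJ)/def2-SVP in the gas phase, in electronic energy, above the complex of the two partners.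

Do C5-C8 and O4-C6 change in concert or one after the other? Along the path C5-C8 changes before O4-C6. On the same scale, C5-C8 is half changed at 45% of the stretch of the path in which the bonds change, and O4-C6 is half changed at 61% of that stretch. Along the path the bonds change in one stage.

Look again at C5-C8 and O4-C6. Once 51% of the stretch of the path in which the bonds change lies behind, the electronic energy at B3LYP-D3(BJ)/def2-SVP in the gas phase has come to 8.6 kcal/mol above the complex of the two partners; C5-C8 measures 1.93 Å (bond order 0.62), O4-C6 measures 2.14 Å (0.41).

From the point at 51% of that stretch the energy has 55.4 kcal/mol yet to fall to the minimum at the product end of the path. The optimised minima give a reaction energy of -46.8 kcal/mol at B3LYP-D3(BJ)/def2-SVP in the gas phase, in electronic energy, between the minima at the two ends of the path.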